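Read the drawing first. The diene `FC(F)(F)/[CH:4]=[CH:8]/[CH:9]=[CH2:7]` carries a trifluoromethyl group on C4, and its other end, C7, is a bare methylene. The aldehyde `Fc1ccc(C[CH:5]=[O:2])cc1` has C5 as its carbonyl carbon, bonded to O2 and to a methylene that carries the 4-fluorophenyl ring. In the other member that methylene carries the dimethylcarbamoyl group instead: `CN(C)C(=O)C[CH:5]=[O:2]`. So the changed group sits on neither reacting atom; it stands one atom away from C5.

The reaction as drawn: `FC(F)(F)/[CH:4]=[CH:8]/[CH:9]=[CH2:7].Fc1ccc(C[CH:5]=[O:2])cc1>>Fc1ccc(C[C@@H:5]2[CH2:7][CH:9]=[CH:8][C@@H:4](C(F)(F)F)[O:2]2)cc1`. C7-C5 and C4-O2 form, and a ring of six atoms closes. C5-O2, C7-C9 and C8-C4 each drop to a single bond, and C9-C8 rises to a double bond.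

What to expect from the structures alone? The forecaster pictured C7 attacking C5 with the diene as the nucleophile. It reasoned that the barrier would depend on how electrophilic C5 is and on how well O2 takes up negative charge. The forecaster thought the 4-fluorophenyl ring would do little to the carbonyl. It reasoned that the dimethylcarbamoyl group would pull electron density from C5 and would help with the charge on O2. It also reasoned that the one saturated carbon in between would limit the effect. The forecaster expected the dimethylcarbamoyl member to have the lower barrier and guessed a figure for the gap.

Now the barriers. Energies are given in electronic energy at ωB97M-V/def2-TZVP//B3LYP-D3(BJ)/def2-SVP in the gas phase and a barrier is counted from the separated molecules, unless something else is named. The blind forecast that the dimethylcarbamoyl member would have the lower barrier holds: the barrier in electronic energy above the separated molecules at ωB97M-V/def2-TZVP//B3LYP-D3(BJ)/def2-SVP in the gas phase for the dimethylcarbamoyl member, 23.4 kcal/mol, is lower than that for the 4-fluorophenyl member, 25.6 kcal/mol. The barrier in electronic energy above the separated molecules at ωB97M-V/def2-TZVP//B3LYP-D3(BJ)/def2-SVP in the gas phase of the 4-fluorophenyl member lies 2.2 kcal/mol above that of the dimethylcarbamoyl member. The blind forecast of 1.5 kcal/mol for the gap by which the dimethylcarbamoyl member would lie below the other, both barriers taken in electronic energy above the separated molecules at ωB97M-V/def2-TZVP//B3LYP-D3(BJ)/def2-SVP in the gas phase, came out 0.7 kcal/mol too small, which counts as a hit.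

On to the saddle points. By bond order is meant the Wiberg bond order in the IAO basis, at B3LYP-D3(BJ)/def2-SVP. The question to ask of each member is C7-C5, the new bond at C5, the atom beside the changed methylene. Then comes C4-O2, the new bond at the oxygen. The two members are about the same in the C7-C5 distance, the C4-O2 distance, the share of its change in bond order that C7-C5 has made and the share of its change in bond order that C4-O2 has made, all at the transition state. As for the place of the saddle point on the path, the transition state is central in both members.

The step ends in the ring products `Fc1ccc(C[C@@H]2CC=C[C@@H](C(F)(F)F)O2)cc1` and `CN(C)C(=O)C[C@@H]1CC=C[C@@H](C(F)(F)F)O1`. For these two end points, the reaction energy in electronic energy between the separate, relaxed molecules of the two sides at ωB97M-V/def2-TZVP//B3LYP-D3(BJ)/def2-SVP in the gas phase for the dimethylcarbamoyl member, -29.6 kcal/mol, and that for the 4-fluorophenyl member, -29.1 kcal/mol, are about the same.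

A second pair of barriers exists for these saddle points: the barrier in electronic energy above the separated molecules at B3LYP-D3(BJ)/def2-SVP in the gas phase for the 4-fluorophenyl member, 18.8 kcal/mol, is higher than that for the dimethylcarbamoyl member, 15.8 kcal/mol.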